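`C[C:4]1=[C:2](c2cccc(F)c2)[C@@H:6]2CC[C@H:1]1[C:8]2=[O:5]`

Look at the structure as drawn, and start from the carbonyl carbon C8. The ketone `C[C:4]1=[C:2](c2cccc(F)c2)[C@@H:6]2CC[C@H:1]1[C:8]2=[O:5]` is bridged: C8 joins C1 and C6, and those two carbons are also linked by two methylene groups on one side and by the alkene C2-C4 on the other. What sits next to the reacting atoms? A methyl group stands on C4, beside C1, and an aryl group stands on C2, beside C6.

What has to happen? Read it off the reaction: `C[C:4]1=[C:2](c2cccc(F)c2)[C@@H:6]2CC[C@H:1]1[C:8]2=[O:5]>>C[C:4]1=[CH:1]CC[CH:6]=[C:2]1c1cccc(F)c1.[C-:8]#[O+:5]`. C6-C8 and C1-C8 break, and C8 leaves with O5 as carbon monoxide. C6-C2 and C4-C1 rise to double bonds, C8-O5 rises to a triple bond, and C2-C4 drops to a single bond.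

Now the one change. In one member the group on C2 is 3-fluorophenyl, and in the other it is 4-chlorophenyl. So the change sits on an atom next to C6, and the halogen stands out on the aryl ring, meta in the one member and para in the other.

What would you make of that from the structures alone? The forecaster reasoned that the aryl ring would act on C6 only indirectly. The forecaster pictured a fairly nonpolar transition state with both bonds breaking evenly. It reasoned that the meta fluorine would withdraw electrons mainly by induction, and that the para chlorine would give part of its pull back to the ring. The gap between the barriers should therefore be small, and in effect the two should be the same.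

The level is ωB97M-V/def2-TZVP//B3LYP-D3(BJ)/def2-SVP in the gas phase and the energies are given in electronic energy, unless something else is named; a barrier is counted from the reactant at its lowest located minimum. On the two barriers, the blind forecast that the two barriers would come out about the same does not hold: the barrier in electronic energy above the reactant at its lowest located minimum at ωB97M-V/def2-TZVP//B3LYP-D3(BJ)/def2-SVP in the gas phase for the 4-chlorophenyl member, 40.5 kcal/mol, is higher than that for the 3-fluorophenyl member, 39.3 kcal/mol. The blind forecast of 0.3 kcal/mol for the gap between the two barriers in electronic energy above the reactant at its lowest located minimum at ωB97M-V/def2-TZVP//B3LYP-D3(BJ)/def2-SVP in the gas phase came out 0.9 kcal/mol too small. Go from the 3-fluorophenyl member to the 4-chlorophenyl member and the barrier in electronic energy above the reactant at its lowest located minimum at ωB97M-V/def2-TZVP//B3LYP-D3(BJ)/def2-SVP in the gas phase of the 4-chlorophenyl member lies 1.2 kcal/mol above that of the 3-fluorophenyl member. Now set a second pair of barriers beside these. The barrier in electronic energy above the reactant at its lowest located minimum at B3LYP-D3(BJ)/def2-SVP in the gas phase for the 4-chlorophenyl member, 37.6 kcal/mol, is higher than that for the 3-fluorophenyl member, 36.5 kcal/mol.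

Next, the transition states themselves. One convention comes along here: charges are IAO charges and bond orders are Wiberg bond orders in the IAO basis, at B3LYP-D3(BJ)/def2-SVP. Which bond do you look at? C2 carries the aryl group and is joined to C6, so take C6-C8. C6-C8 at the transition state of the 3-fluorophenyl member, 2.04 Å, is shorter than that bond at the transition state of the 4-chlorophenyl member, 2.11 Å. And C1-C8, the other bond to C8? C1-C8 at the transition state of the 4-chlorophenyl member, 2.10 Å, is shorter than that bond at the transition state of the 3-fluorophenyl member, 2.16 Å.

Now compare each member with itself. How do the two bonds stand in the 3-fluorophenyl member? C6-C8 at the transition state of the 3-fluorophenyl member, 2.04 Å, is shorter than C1-C8, 2.16 Å. And in the 4-chlorophenyl member? C6-C8 at the transition state of the 4-chlorophenyl member, 2.11 Å, and C1-C8, 2.10 Å, are about the same. At the transition state of the 4-chlorophenyl member, C6-C8 and C1-C8 are about equally far along.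

Where on the path do these saddle points stand? The transition state is central in both members. What about the atoms that lose their bonds, C6 and C1, and the departing C8? The two members are about the same in the charge on C6, the charge on C1 and the charge on C8, all at the transition state. And where does the reaction end? The reaction energy in electronic energy between the separate, relaxed molecules of the two sides at ωB97M-V/def2-TZVP//B3LYP-D3(BJ)/def2-SVP in the gas phase for the 3-fluorophenyl member, 10.1 kcal/mol, and that for the 4-chlorophenyl member, 10.1 kcal/mol, are about the same.

Does the C6-C8 distance go along with the barrier in this pair?

In this pair the lower barrier in electronic energy above the reactant at its lowest located minimum at ωB97M-V/def2-TZVP//B3LYP-D3(BJ)/def2-SVP in the gas phase goes with the shorter C6-C8 distance at the transition state.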